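How high is the barrier when a ring swings past its partner? Take the drawing first. Case A is `c1nn2[c:10]([c:7]([c:6]([Cl:2])nc2n1)-[c:8]1[cH:3]cc(c[c:9]1[F:4])C#N)[NH:1][C@H](C)C(C)(C)C`: a benzene ring carrying a cyano group, joined through C7-C8 to a pyrimidine fused to a triazole, with a branched alkyl group on N1. Case B is `C1N(CC[N:13]([c:16]2ccc(NCCNc3nc(c([N+](=O)[O-])cc3)N)[n:15][c:12]2-[c:11]2[c:14](cc(F)c[cH:18]2)F)C1=O)C`: a benzene ring carrying fluorines, joined through C12-C11 to a pyridine. That pyridine holds a piperazinone ring on N13 and, at the carbon bonded to N15, a chain ending in another pyridine with nitro and amino groups. In each the step is a biaryl-type turn through the plane. Both axes start from a benzene ring and end on a ring holding nitrogen, and you find the difference in the partner: fused in case A, unfused in case B. OrbMol v2 (a neural network potential) produced the coordinates and energies. What stands on the flanks? Of the four atoms beside the axis of case A, C9 bears a fluorine, C3 bears a hydrogen, C10 bears a nitrogen substituent and C6 bears a chlorine. Of the four atoms beside the axis of case B, C14 bears a fluorine, C18 bears a hydrogen, C16 bears a nitrogen substituent and N15 is bare. Compare these for yourself: the benzene sides read alike, and the partner sides part ways at C6 and N15.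

Follow the turn itself. Going through the plane brings C10 of case A past C3 and C6 past C9. Barriers start from the first minimum, in gas-phase electronic energy. The path crosses a saddle point 25.8 kcal/mol above the start for case A. One starting conformer of each molecule was followed. Now watch the geometry. The twist about C7-C8 of case A moves from about 70° through 8° at the saddle point to about 70°. At the transition state the dihedral angle C10-C7-C8-C9 of case A comes to -179°. At the top, look at both edges. Where C10 of case A passes C3, the nearest approach is N1···H3 at 2.16 Å. Where C6 of case A passes C9, Cl2···F4 closes to 2.65 Å in the transition structure. Look also at the axis and the angle beside it. C7-C8 of case A reads 1.50 Å at the transition state, against 1.48 Å before the turn and 1.48 Å after the turn. The angle C7-C8-C9 of case A is 122° before the turn, 129° in the transition state and 120° after the turn. The end minus the start of case A comes to 0.1 kcal/mol, and the two count as level.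

Now the other drawing. Going through the plane brings C16 of case B past C18 and N15 past C14. The same motion meets an 8.6 kcal/mol barrier for case B. The twist about C12-C11 of case B is about 55° before the turn, 7° at the transition state and about 55° after the turn. On the edge where C16 of case B faces C18, the closest contact at the transition state is N13···H18 at 2.14 Å. The end of case B lies 2.9 kcal/mol above the start.

Which case stands taller? Case A has the higher barrier, 17.2 kcal/mol above that of case B. Hold that figure beside both drawings, with their different partner rings and their different far chains. These are different molecules, so a gap in barrier need not come from the axis alone. A word on the numbers themselves. The potential was fitted to ωB97M-V in def2-TZVPD. And the route over the top? Each molecule has a single computed saddle point here, and more may exist.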